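`c1ccc(C[C@H:9]2[CH:4]=[CH:6][CH2:7]2)cc1>>c1ccc(C/[CH:9]=[CH:4]/[CH:6]=[CH2:7])cc1`

`Fc1ccccc1[C@@H:9]1[CH:4]=[CH:6][CH2:7]1>>Fc1ccccc1/[CH:9]=[CH:4]/[CH:6]=[CH2:7]`

The pair shown is made of two reactions of a single class: from left to right as drawn, an electrocyclic ring opening of a cyclobutene each time.

Same core in the benzyl member and the 2-fluorophenyl member: the left-hand side is a four-membered carbon ring running C9, C4, C6, C7, with the double bond between C4 and C6, C7 as the ring methylene, and C9 carrying one hydrogen and the group. The right-hand side of each is an open chain of those same four carbons with two double bonds and C7 as its terminal methylene. The bond changes are shared too. C9-C7 breaks, so the ring is gone. C9-C4 rises to a double bond, drawn trans, with the group and C6 on opposite sides of it. C6-C7 rises to a double bond, and C4-C6 drops to a single bond.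

The one thing that differs is the group on C9. In the benzyl member it is a phenyl ring attached through a methylene carbon. In the 2-fluorophenyl member it is a benzene ring bonded straight to C9, with fluorine on the ring carbon next to the point of attachment. On both sides of each reaction the group sits on C9 itself, an atom whose bonds change. The phenyl ring of the benzyl member stands one carbon away from C9, and the fluorine of the 2-fluorophenyl member stands three bonds from C9.

Lower means more negative or less positive, and a lower member is named only where the two differ by more than 1.0 kcal/mol; both reaction energies are defined alike: the difference between the reactant and the product, each at its lowest located minimum, with the left-hand side subtracted; neither the kind of energy nor the level changes: each number is an electronic reaction energy at B3LYP-D3(BJ)/def2-SVP; structures are not part of the comparison: reactants and products are the gas-phase ones in both media.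

In the gas phase, -12.9 kcal/mol is computed as the reaction energy of the benzyl member, -16.8 kcal/mol as that of the 2-fluorophenyl member: a difference of 3.9 kcal/mol, and the 2-fluorophenyl member lies lower.

The reaction energies in a conductor-like polarizable continuum model of acetonitrile are -13.7 kcal/mol (the benzyl member) and -17.7 kcal/mol (the 2-fluorophenyl member): a difference of 4.0 kcal/mol, and the 2-fluorophenyl member lies lower.

Run the 2-fluorophenyl member's reaction forwards and the benzyl member's backwards, on paper: the energy of that exchange is the 2-fluorophenyl member's reaction energy less the benzyl member's.

Between the gas phase and the conductor-like model of acetonitrile the shifts in reaction energy are -0.8 kcal/mol for the benzyl member, -0.9 kcal/mol for the 2-fluorophenyl member: the difference goes from -3.9 kcal/mol to -4.0 kcal/mol, a change of 0.1 kcal/mol.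

Within the class (177 counted pairs from 120 reactions), signs aside, the median is 0.6 kcal/mol for a reaction energy's shift and 0.3 kcal/mol for a difference's change, and 0.7 kcal/mol bounds the change in eight pairs out of ten; of 114 pairs with a lower member in the gas phase, that member is still the lower in the conductor-like model of acetonitrile in 107, the other one in none, and the call is too close in 7; this pair was itself counted.

On a further pair from this class, take the difference in the conductor-like model of acetonitrile to be its value in the gas phase: within 0.7 kcal/mol of that value eight times out of ten; the ranking is kept in 107 of 114 ranked pairs; single reaction energies are shifted at least twice as much, 0.6 kcal/mol against 0.3 kcal/mol in the median; the 0.7 kcal/mol reflects how the differences scatter, not how accurate the continuum model is.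

For this pair the rule is off by 0.1 kcal/mol, a miss within the 0.7 kcal/mol that covers eight pairs in ten; and the 2-fluorophenyl member keeps the lower reaction energy from the gas phase to the conductor-like model of acetonitrile.

How often such an estimate holds was counted on some computed cases of the class; for further cases it may hold less often.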